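The forecaster thought at once of the demanding regiochemistry of this step: `C[C:3]1=[N+:2]([O-:4])CCC1.C[C:5](C=O)=[CH2:1]>>C[C@:3]12CCC[N:2]1[O:4][CH2:1][C@@:5]2(C)C=O`. The step drawn here, read from left to right, is a 1,3-dipolar cycloaddition of a nitrone to an alkene. Partner A is `C[C:3]1=[N+:2]([O-:4])CCC1`, which bears N2, C3 and O4, and partner B is `[CH2:1]=[C:5](C)C=O`, which bears C1 and C5.

C3 carries a methyl group and stands in a five-membered ring. C5 carries a methyl group and the formyl group, and C1 is a terminal methylene. Two bonds form, C3-C5 and O4-C1, and they close a new five-membered ring in the product, `C[C@:3]12CCC[N:2]1[O:4][CH2:1][C@@:5]2(C)C=O`. Both C3 and C5 end up quaternary.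

What should that do to the two bonds? The forecaster reasoned that a bond between two such carbons would be pushed outward at the transition state. It reasoned that O4-C1 should approach closely, since a small oxygen would meet an unsubstituted methylene end. The forecaster thought that the aldehyde group would polarize C1 toward the oxygen and that this should reinforce the same asymmetry. It concluded that O4-C1 should be the more advanced bond. The forecaster inferred a length for each of the two.

And the height of the climb? The forecaster judged that building two adjacent fully substituted carbons should cost more than a simple nitrone and a monosubstituted alkene would pay. It reasoned that the aldehyde group would compensate only partly. The forecaster inferred a figure for the barrier from that.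

How would the transition state look as a whole? The forecaster expected it to be central between reactants and product.

Now the calculation, and the energy comes first. Unless something else is named, an energy here is an electronic energy at ωB97M-V/def2-TZVP on geometries from B3LYP-D3(BJ)/def2-SVP in the gas phase and a barrier is counted from the separated molecules. One figure for the climb is a 5.3 kcal/mol barrier above the separated molecules, in electronic energy at B3LYP-D3(BJ)/def2-SVP in the gas phase. The second figure is a 9.6 kcal/mol barrier above the separated molecules, in electronic energy at ωB97M-V/def2-TZVP//B3LYP-D3(BJ)/def2-SVP in the gas phase. The blind forecast of 18.0 kcal/mol for the barrier in electronic energy above the separated molecules at ωB97M-V/def2-TZVP//B3LYP-D3(BJ)/def2-SVP in the gas phase proved 8.4 kcal/mol too high.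

Seen from end to end, the step comes with a reaction energy of -22.3 kcal/mol between the separate, relaxed molecules of the two sides, in electronic energy at ωB97M-V/def2-TZVP//B3LYP-D3(BJ)/def2-SVP in the gas phase.

What does reaching the saddle point ask of each molecule? The electronic distortion energy of partner B at B3LYP-D3(BJ)/def2-SVP in the gas phase, 16.5 kcal/mol, is smaller than that of partner A, 17.7 kcal/mol. Against this stands an electronic interaction energy of -28.8 kcal/mol between the two distorted partners at the transition state at B3LYP-D3(BJ)/def2-SVP in the gas phase.

Next, the carbon-carbon contact. The optimised structure has C3-C5 at 2.47 Å at the transition state. The forecast of 2.40 Å for C3-C5 proved 0.07 Å too short, which counts as a hit.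

O4-C1 at 1.72 Å is what the other new bond shows in the same structure. The forecast of 2.05 Å for O4-C1 proved 0.33 Å too long.

Where does the path end for these two bonds? It closes with C3-C5 at 1.60 Å at the product end of the path and O4-C1 at 1.44 Å.

Which pair of frontier orbitals lies closer, and where does charge go? Bond orders are Wiberg bond orders in the IAO basis and charges are IAO charges, at B3LYP-D3(BJ)/def2-SVP. The gap from the HOMO of partner B to the LUMO of partner A at B3LYP-D3(BJ)/def2-SVP, 6.9 eV, is larger than the gap from the HOMO of partner A to the LUMO of partner B at B3LYP-D3(BJ)/def2-SVP, 3.7 eV. On the way up, partner A has given up 0.18 e of charge at the transition state, and partner B has taken up 0.18 e of charge at the transition state.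

What has become of the drawn bonds at the saddle point? The bond order of C3-C5 at the transition state, 0.26, is smaller than that of O4-C1, 0.61. The bonds of the starting molecules stand at a C3-N2 bond order of 1.35 at the transition state, a C5-C1 bond order of 1.27 and an N2-O4 bond order of 1.11.

How far along is the whole event? C3-C5 has covered 29% of the way to its product bond order, and O4-C1 has covered 64% of the way to its product bond order. The two forming bonds have made 46% of their change in bond order on average, with a synchronicity of 0.62 at the transition state. The blind forecast that the transition state would be central holds: this is a central transition state.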